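Read the bonds to make and break off the drawing: `Fc1cc(F)cc([C:3]#[N+:9][S-:1])c1.CC(C)(C)[C:5]#[CH:8]>>CC(C)(C)[c:5]1[c:3](-c2cc(F)cc(F)c2)[n:9][s:1][cH:8]1`. The step drawn here, read from left to right, is a 1,3-dipolar cycloaddition of a nitrile sulfide to an alkyne.

Nothing in the drawing breaks outright. Two new bonds are needed: C3-C5 forms, and S1-C8 forms. The nitrile sulfide `Fc1cc(F)cc([C:3]#[N+:9][S-:1])c1` is a chain of three atoms, C3, N9 and S1, with a triple bond between C3 and N9, a formal plus charge on N9 and a formal minus charge on S1, which is bonded to N9 alone. C3 carries a phenyl ring with two fluorines, each meta to C3. The molecule is neutral overall. The alkyne `[CH:8]#[C:5]C(C)(C)C` has its triple bond between C5 and C8, with a tert-butyl group on C5, three methyl groups on one carbon, and a single hydrogen on C8. The chain ends, C3 and S1, are the atoms that take up the two alkyne carbons. The product `CC(C)(C)[c:5]1[cH:8][s:1][n:9][c:3]1-c1cc(F)cc(F)c1` is a five-membered ring of S1, N9, C3, C5 and C8, with no formal charge left on any atom. Written with alternating bonds, it has C3-N9 as a double bond and C5-C8 as a double bond, each a triple bond in its reactant. The difluorophenyl group on C3 and the tert-butyl group on C5 stand on neighbouring ring carbons, and C8 is the one ring carbon with a hydrogen.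

Barriers are told in electronic energy, at B3LYP-D3(BJ)/def2-SVP; no structure was relaxed in a solvent model: each such model acts on the gas-phase geometries as they are; barriers are heights above the separated molecules. This step's barrier stands at 11.9 kcal/mol in the gas phase and at 14.5 kcal/mol in a conductor-like polarizable continuum model of acetonitrile: the change of medium shifts the barrier by +2.6 kcal/mol. With 413 steps of this class counted, the same change of medium shifts the barrier by +2.5 kcal/mol in the median, and by +1.9 kcal/mol to +3.8 kcal/mol in eight of ten; this step belongs to those counted and lies within that span. Turning to a further step of this class, its barrier in the gas phase plus 2.5 kcal/mol stands for the one in the conductor-like model of acetonitrile, the margin being 1.3 kcal/mol (so far does the span reach from its median); the margin tells how well the one medium's barrier can stand in for the other's, nothing on the continuum model's accuracy; with 1.3 kcal/mol of margin on 2.5 kcal/mol, eight cases of ten share the sign of the shift, while its size runs from +1.9 kcal/mol to +3.8 kcal/mol. On the present step 11.9 kcal/mol plus 2.5 kcal/mol comes out at 14.4 kcal/mol, beside 14.5 kcal/mol computed in the conductor-like model of acetonitrile; the two lie 0.1 kcal/mol apart, inside the margin; without the 2.5 kcal/mol of the rule the gap is 2.6 kcal/mol.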